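`C[SiH:8](C)[O:4]/[CH:7]=[CH:6]\[CH:1]=[N:5]\c1ccc(C#N)cc1>>C[SiH:8](C)[N:5](c1ccc(C#N)cc1)/[CH:1]=[CH:6]\[CH:7]=[O:4]`

`C/[N:5]=[CH:1]/[CH:6]=[CH:7]\[O:4][SiH:8](C)C>>C[N:5](/[CH:1]=[CH:6]\[CH:7]=[O:4])[SiH:8](C)C`

Taken from left to right as drawn, the one reaction is a 1,5-shift of a silyl group from oxygen to nitrogen and so is the other.

The single change between the two reactions is the group on N5: a 4-cyanophenyl ring in the 4-cyanophenyl member, a methyl group in the methyl member. On the left-hand side of each reaction stands an open chain of five atoms, running O4, C7, C6, C1, N5. Its oxygen end carries a dimethylsilyl group through the bond to Si8, and its other end is an imine nitrogen. On the right-hand side stands the same chain with an aldehyde end at C7 and, at the other end, a nitrogen bonded to three neighbours: C1, Si8 and the varied group.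

The two members share these bond changes. N5-Si8 is the new bond, and O4-Si8 is lost. C1-C6 rises to a double bond and C7-O4 rises to a double bond, while N5-C1 drops to a single bond and C6-C7 drops to a single bond.

The varied group stands directly on N5 on both sides, and N5 is an atom whose bonds change. On the left-hand side it lies at the opposite end of the chain from Si8; on the right-hand side it shares N5 with Si8. In the 4-cyanophenyl member a ring carbon is bonded to N5, and the cyano group stands on the ring carbon opposite that one. In the methyl member the methyl carbon is bonded to N5.

Neither kind of energy has structures of its own: structures and harmonic frequencies are those of B3LYP-D3(BJ)/def2-SVP; the four reaction energies are computed at B3LYP-D3(BJ)/def2-SVP for the gas phase; which member has the lower, that is the more negative, reaction energy is said only for differences above 1.0 kcal/mol; one definition serves both members: right-hand side less left-hand side, taken between the reactant and the product, each at its lowest located minimum; each free energy is that of ideal gases at 1 atm and 298.15 K.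

The 4-cyanophenyl member has a reaction energy of 3.3 kcal/mol in electronic energy, the methyl member one of -0.8 kcal/mol: a difference of 4.1 kcal/mol, and the methyl member lies lower.

The 4-cyanophenyl member's reaction energy in free energy amounts to 4.8 kcal/mol, the methyl member's to 0.7 kcal/mol: the methyl member is lower in reaction energy by 4.1 kcal/mol.

The difference, the methyl member's reaction energy less the 4-cyanophenyl member's, is itself a reaction energy: that of a formal exchange, the methyl member's reaction run forwards and the 4-cyanophenyl member's run backwards.

On going from electronic energy to free energy the reaction energy of the 4-cyanophenyl member shifts by +1.5 kcal/mol, the one of the methyl member by +1.5 kcal/mol: the difference stays at -4.1 kcal/mol, the same to the tenth.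

The count for this class covers 32 pairs built from 35 reactions: this change of the kind of energy shifts a reaction energy by 1.3 kcal/mol and the difference within a pair by 0.2 kcal/mol, median sizes; in eight pairs out of ten the difference changes by at most 0.6 kcal/mol; ranking is possible in electronic energy for 20 pairs: in free energy the ranking comes out the same in 17, opposite in none, too close to call in 3; that count includes this pair.

If a further pair from the class is to be judged, the difference in electronic energy is kept as the estimate in free energy, with 0.6 kcal/mol either way covering eight cases out of ten; of the 20 ranked pairs the ranking survives in 17; for a single reaction energy the median shift is 1.3 kcal/mol, two times the difference's 0.2 kcal/mol or more; the accuracy of the harmonic treatment is not what these counts test.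

In this pair the difference is the same to the tenth at both settings, within the rule's 0.6 kcal/mol; the methyl member stays the lower member, in electronic energy and in free energy.

How often such an estimate holds was counted on some computed cases of the class; for further cases it may hold less often.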